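`CO/[CH:1]=[CH:9]/[CH:2]=[CH2:8].C/[CH:7]=[CH:3]/C#N`

How far apart are the two barriers of this step, and what margin do I keep on a further step of its class?

The ring in which the bonds change is the one of six reacting atoms, C1, C9, C2, C8, C7 and C3, at the saddle point of this reaction: `CO/[CH:1]=[CH:9]/[CH:2]=[CH2:8].C/[CH:7]=[CH:3]/C#N>>CO[C@@H:1]1[CH:9]=[CH:2][CH2:8][C@H:7](C)[C@H:3]1C#N`. The step drawn here, read from left to right, is a Diels-Alder reaction.

Let us take the molecules one at a time. The diene `[CH2:8]=[CH:2]/[CH:9]=[CH:1]/OC` is a chain of four carbons, C1, C9, C2 and C8, drawn with two double bonds. C1 carries a methoxy group and one hydrogen, and C8 is a methylene end. The dienophile `C/[CH:7]=[CH:3]/C#N` has one carbon-carbon double bond, between C7 and C3, with a methyl group and one hydrogen on C7 and a cyano group and one hydrogen on C3.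

Two bonds form: C8-C7 joins one end of the diene to the dienophile, and C1-C3 joins the other. C9-C1, C8-C2 and C7-C3 each drop to a single bond, and C2-C9 rises to a double bond. The saddle point has the exo shape, with the cyano group as the reference group. New in the product `CO[C@@H:1]1[CH:9]=[CH:2][CH2:8][C@H:7](C)[C@H:3]1C#N` is a ring of six carbons, in which C1, C7 and C3 are drawn as stereocentres bearing the methoxy, methyl and cyano groups respectively.

One level throughout, B3LYP-D3(BJ)/def2-SVP, geometries and harmonic frequencies included; 298.15 K, ideal gases at 1 atm each; in this class two molecules meet at the saddle point; each barrier is taken from the separated molecules. The Gibbs free energy of activation is the electronic barrier plus the changes in zero-point energy and thermal enthalpy, plus the entropy term, which is minus the temperature times the change in entropy. This step's barrier is 12.0 kcal/mol in electronic energy and 26.3 kcal/mol in free energy: a correction of +14.3 kcal/mol. By itself the entropy term is +13.5 kcal/mol: two molecules that moved freely are one unit at the saddle point, and that motion is now vibration. 3,917 steps counted for the class: a median correction of +15.0 kcal/mol, four in five between +14.2 kcal/mol and +15.8 kcal/mol; this step's correction lies inside that range. With 15.0 kcal/mol added, the electronic barrier met the barrier in free energy within 0.8 kcal/mol in at least four of five counted steps; the same serves for a further step of the class. 12.0 kcal/mol plus 15.0 kcal/mol makes 27.0 kcal/mol; computed: 26.3 kcal/mol; the gap, 0.7 kcal/mol, lies inside the margin.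

How often such an estimate holds was counted on some computed cases of the class; for further cases it may hold less often.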